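Start with what sits on the reacting atoms in `C=C[C:1]#[N+:5][O-:9].C[C:4](C)=[N:2]C(F)(F)F>>C=C[C:1]1=[N:5][O:9][C:4](C)(C)[N:2]1C(F)(F)F`: a vinyl group on C1, two methyl groups on C4, a trifluoromethyl group on N2. As drawn, from left to right, this step is a 1,3-dipolar cycloaddition of a nitrile oxide to an imine. Note for later, the dipole first: `C=C[C:1]#[N+:5][O-:9]` is the nitrile oxide, a chain of C1, N5 and O9 with a triple bond C1-N5, a formal plus charge on N5 and a formal minus charge on O9. The partner `C[C:4](C)=[N:2]C(F)(F)F` is the imine, with a double bond N2-C4 and no hydrogen on either of those atoms. Pairing of the ends: the carbon end of the dipole, C1, takes the imine nitrogen N2, and the oxygen end, O9, takes the imine carbon C4. Two bonds form, C1-N2 and O9-C4. C1-N5 drops to a double bond and N2-C4 drops to a single bond. The product `C=C[C:1]1=[N:5][O:9][C:4](C)(C)[N:2]1C(F)(F)F` has a new five-membered ring of C1, N5, O9, C4 and N2, drawn neutral; C4 now bears O9 and N2 beside its two methyl groups, and N2 bears C1 and C4 beside the trifluoromethyl group. Counted from the separated molecules: electronic energies, gas phase, geometries from B3LYP-D3(BJ)/def2-SVP throughout. 14.0 kcal/mol at M06-2X/def2-TZVP, 10.6 kcal/mol at ωB97M-V/def2-TZVP: this step's barrier moves by -3.4 kcal/mol between the two. In its class the 76 steps computed alike have a median move of -2.6 kcal/mol; eight of ten are found in the span from -3.3 kcal/mol to -1.7 kcal/mol: this step lies under the lower end of that span. Take what M06-2X/def2-TZVP gives for the barrier of a next step computed alike, add the class's median, and the result estimates the ωB97M-V/def2-TZVP barrier within an allowance of 0.9 kcal/mol: the sum lay that near in eight of ten or more of the steps counted. Taken as it is, this step's barrier at M06-2X/def2-TZVP misses the one at ωB97M-V/def2-TZVP by 3.4 kcal/mol; adding the median gives 11.4 kcal/mol and leaves 0.8 kcal/mol: within the allowance; the allowance is the greater distance from the median to an end of the span, so a step past the end nearer the median may still lie within it. This step does not belong to the 76 steps counted.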